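Start with what you can read off the drawing. In the first molecule, `Fc1ccccc1[C:7]#[N+:3][S-:6]`, a fluorophenyl ring sits on C7, with its fluorine on the ring atom next to the point of attachment. C7 is joined by a triple bond to N3, which bears a formal positive charge, and N3 carries S6, which bears a formal negative charge. In the second molecule, `[CH:2]#[C:5]c1ccco1`, a furan ring sits on C5, and a triple bond joins C5 to the terminal carbon C2, which carries a hydrogen.

Now write out the whole change: `Fc1ccccc1[C:7]#[N+:3][S-:6].c1coc([C:5]#[CH:2])c1>>Fc1ccccc1-[c:7]1[n:3][s:6][cH:2][c:5]1-c1ccco1`. Which bonds must form? C7-C5 and S6-C2 form in the same step, and the fluorophenyl and furan rings end up on neighbouring atoms of the new ring.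

As drawn, from left to right, this step is a 1,3-dipolar cycloaddition of a nitrile sulfide to an alkyne.

What would you expect from these structures alone? The forecaster pictured the nitrile sulfide as a fragile dipole with a weak nitrogen-sulfur bond. The large sulfur end should make the dipole soft and easy to bend. That softness should keep the barrier down. Two pi bonds would be traded for two sigma bonds, and a weak dipole would be consumed. The new ring would be conjugated to two aryl rings, so the reaction should give off energy.

So what do we mean by the barrier? Here is the convention: barriers are counted from the separated molecules; unless something else is named they are given in electronic energy, in the gas phase, at ωB97M-V/def2-TZVP//B3LYP-D3(BJ)/def2-SVP. How high is the climb? The calculation arrives at a barrier in electronic energy above the separated molecules at ωB97M-V/def2-TZVP//B3LYP-D3(BJ)/def2-SVP in the gas phase that comes to 8.9 kcal/mol. The blind forecast of 14.0 kcal/mol for the barrier in electronic energy above the separated molecules at ωB97M-V/def2-TZVP//B3LYP-D3(BJ)/def2-SVP in the gas phase lies 5.1 kcal/mol over the calculated value.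

What happens if you change the level of theory? Keeping the structures of the saddle point and of the minima on both sides as B3LYP-D3(BJ)/def2-SVP gave them, the barrier in electronic energy above the separated molecules in the gas phase is 5.8 kcal/mol at B3LYP-D3(BJ)/def2-SVP, 9.7 kcal/mol at M06-2X/6-31G(d), 7.7 kcal/mol at PBE0-D3(BJ)/def2-TZVP, 10.8 kcal/mol at ωB97X-D/6-311+G(d,p) and 8.9 kcal/mol at ωB97M-V/def2-TZVP. Now take the shifts one at a time. Set against B3LYP-D3(BJ)/def2-SVP, M06-2X/6-31G(d)//B3LYP-D3(BJ)/def2-SVP raises the barrier, counted from the separated molecules, by 4.0 kcal/mol, both in electronic energy in the gas phase. Next, set against B3LYP-D3(BJ)/def2-SVP, PBE0-D3(BJ)/def2-TZVP//B3LYP-D3(BJ)/def2-SVP raises the barrier, counted from the separated molecules, by 2.0 kcal/mol, both in electronic energy in the gas phase. Then, set against B3LYP-D3(BJ)/def2-SVP, ωB97X-D/6-311+G(d,p)//B3LYP-D3(BJ)/def2-SVP raises the barrier, counted from the separated molecules, by 5.1 kcal/mol, both in electronic energy in the gas phase.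

And what does a solvent model do? Two solvents come next, each under two continuum models. Going from the gas phase to a conductor-like polarizable continuum model of acetonitrile at B3LYP-D3(BJ)/def2-SVP, in electronic energy, raises the barrier, counted from the separated molecules, by 2.7 kcal/mol. Next, going from the gas phase to the SMD (solvation model based on density) continuum model of acetonitrile at B3LYP-D3(BJ)/def2-SVP, in electronic energy, raises the barrier, counted from the separated molecules, by 3.0 kcal/mol. Going from the gas phase to a conductor-like polarizable continuum model of toluene at B3LYP-D3(BJ)/def2-SVP, in electronic energy, raises the barrier, counted from the separated molecules, by 1.4 kcal/mol. Then, going from the gas phase to the SMD (solvation model based on density) continuum model of toluene at B3LYP-D3(BJ)/def2-SVP, in electronic energy, raises the barrier, counted from the separated molecules, by 2.6 kcal/mol.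

Where does the step lead? The path ends with a -79.4 kcal/mol reaction energy in electronic energy between the minima at the two ends of the path at ωB97M-V/def2-TZVP//B3LYP-D3(BJ)/def2-SVP in the gas phase. The geometry's own level gives a -69.8 kcal/mol reaction energy in electronic energy between the minima at the two ends of the path at B3LYP-D3(BJ)/def2-SVP in the gas phase. The separated molecules show a -87.9 kcal/mol reaction energy in electronic energy between the separate, relaxed molecules of the two sides at ωB97M-V/def2-TZVP//B3LYP-D3(BJ)/def2-SVP in the gas phase. The blind forecast of -68.0 kcal/mol for the reaction energy in electronic energy between the separate, relaxed molecules of the two sides at ωB97M-V/def2-TZVP//B3LYP-D3(BJ)/def2-SVP in the gas phase lies 19.9 kcal/mol over the calculated value.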